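`CO[C@:9]1(C)[CH2:3][CH:6]=[N:2]1`

The question: when the group on C9 is varied, which computed quantity changes along with the barrier of the reaction?

Start with the methoxy member, `CO[C@:9]1(C)[CH2:3][CH:6]=[N:2]1>>CO/[C:9](C)=[N:2]/[CH:6]=[CH2:3]`, and the cyano member, `C[C@@:9]1(C#N)[CH2:3][CH:6]=[N:2]1>>C/[C:9](C#N)=[N:2]\[CH:6]=[CH2:3]`. Each is drawn as a four-membered ring on the left and as an open chain on the right. The ring atoms are C9, C3, C6 and N2, joined in that order and closed by the bond from N2 back to C9. C6 and N2 share the double bond of the ring, C3 carries two hydrogens, C6 carries one, and C9 carries two groups besides its ring bonds. One bond breaks, and that bond is C3-C9. C3-C6 rises to a double bond, N2-C9 rises to a double bond, and C6-N2 drops to a single bond. The chain that results runs C3, C6, N2, C9, with its single bond in the middle. Counting neighbours, C9 has four in the ring and three in the chain, and C3 likewise has four in the ring and three in the chain.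

The other two members are the phenyl member, `C[C@@]1(c2ccccc2)CC=N1`, and the 4-pyridyl member, `C[C@@]1(c2ccncc2)CC=N1`. They have the same ring and the same drawn bond changes.

What differs sits on C9 alone. In every member one of the two groups on C9 is a methyl group, and the other is the group that varies. The varied group is thus bonded directly to a carbon of the bond that breaks, and in each product it remains on C9, now a carbon of the double bond to N2.

As drawn, the members fall into three kinds. In the methoxy member an oxygen is bonded to C9, and that oxygen carries a methyl group. In the cyano member a carbon is bonded to C9, and that carbon is triply bonded to nitrogen. In the phenyl and 4-pyridyl members a carbon of a six-membered ring is bonded to C9. Those two rings differ in a single atom: the ring atom opposite the point of attachment is a carbon in the phenyl group and a nitrogen in the 4-pyridyl group. Counted by the atom bonded to C9, the methoxy member stands alone with oxygen, and the other three share carbon. Two contrasts are worth carrying through the numbers: oxygen against carbon on C9, and, among the six-membered rings, carbon against nitrogen at the opposite ring atom.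

Three things are open. How high is the barrier for each group? Does the energy of the whole reaction vary along with it? And does the transition state itself differ from member to member?

The barrier comes next. The level is ωB97M-V/def2-TZVP//B3LYP-D3(BJ)/def2-SVP in the gas phase and the energies are given in electronic energy, unless something else is named; a barrier is counted from the reactant at its lowest located minimum. For the four groups, in rising order of the barrier in electronic energy above the reactant at its lowest located minimum at ωB97M-V/def2-TZVP//B3LYP-D3(BJ)/def2-SVP in the gas phase: the methoxy member, 26.0 kcal/mol; the phenyl member, 35.3 kcal/mol; the 4-pyridyl member, 36.7 kcal/mol; the cyano member, 40.2 kcal/mol. The series spans a range of 14.2 kcal/mol between the lowest and the highest value of the barrier in electronic energy above the reactant at its lowest located minimum at ωB97M-V/def2-TZVP//B3LYP-D3(BJ)/def2-SVP in the gas phase in the series.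

The functional used for the geometries gives a second set of barriers, with a range of 12.2 kcal/mol between the lowest and the highest value of the barrier in electronic energy above the reactant at its lowest located minimum at B3LYP-D3(BJ)/def2-SVP in the gas phase in the series. That set contains a 22.5 kcal/mol barrier in electronic energy above the reactant at its lowest located minimum at B3LYP-D3(BJ)/def2-SVP in the gas phase for the methoxy member. It also contains a 34.7 kcal/mol barrier in electronic energy above the reactant at its lowest located minimum at B3LYP-D3(BJ)/def2-SVP in the gas phase for the cyano member. Between these stand a 30.4 kcal/mol barrier in electronic energy above the reactant at its lowest located minimum at B3LYP-D3(BJ)/def2-SVP in the gas phase for the phenyl member. Beside that entry comes a 31.6 kcal/mol barrier in electronic energy above the reactant at its lowest located minimum at B3LYP-D3(BJ)/def2-SVP in the gas phase for the 4-pyridyl member.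

Now the reaction energy, the second quantity on the list. Each member has one such value, set by its ring on one side and its chain on the other. For these four ring openings, in rising order of the reaction energy in electronic energy between the separate, relaxed molecules of the two sides at ωB97M-V/def2-TZVP//B3LYP-D3(BJ)/def2-SVP in the gas phase: the methoxy member, -15.5 kcal/mol; the phenyl member, -5.4 kcal/mol, and the 4-pyridyl member, -4.7 kcal/mol, about the same; the cyano member, -2.5 kcal/mol.

Does the reaction energy go along with the barrier here?

Among the four members, in every pair that differs in both, the lower barrier in electronic energy above the reactant at its lowest located minimum at ωB97M-V/def2-TZVP//B3LYP-D3(BJ)/def2-SVP in the gas phase goes with the lower reaction energy between the separate, relaxed molecules of the two sides; in one further pair the barrier differs though the reaction energy does not.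

The next quantity is a length at the saddle point. The atoms to watch are C3 and C9, the two atoms of the bond that breaks. How far apart do they stand in each member? In the optimised structures, in rising order of the length of C3-C9 at the transition state: the methoxy member, 2.09 Å; the phenyl member, 2.16 Å, and the 4-pyridyl member, 2.17 Å, and the cyano member, 2.17 Å, about the same.

A length is one measure of the saddle point, and bond order is another, one that places each saddle point between the ring and the chain. For that measure, bond orders are Wiberg bond orders in the IAO basis, at B3LYP-D3(BJ)/def2-SVP. How far has C3-C9 come on its way from the ring to the chain? C3-C9 has made 49% of its change in bond order at the transition state of the methoxy member, and C3-C9 has made 47% of its change in bond order at the transition state of the cyano member. For the two groups with six-membered rings, C3-C9 has made 49% of its change in bond order at the transition state of the phenyl member, and C3-C9 has made 49% of its change in bond order at the transition state of the 4-pyridyl member.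

The last question is where the saddle point lies on the path as a whole. The transition state is central in all four members.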